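One position changes in this series: the carbon next to the aldehyde carbon. Four groups are tried on it, the 3-furyl, the fluoro, the 4-pyridyl and the dimethylcarbamoyl, and the four aldehydes are drawn as `O=CCc1ccoc1`, `O=CCF`, `O=CCc1ccncc1` and `CN(C)C(=O)CC=O`. Each of them meets the same diene, `C=CC=C`.

The 3-furyl case can stand as the drawing for the shared chemistry: `[CH2:3]=[CH:8][CH:1]=[CH2:6].c1cc(C[CH:9]=[O:2])co1>>c1cc(C[C@@H:9]2[CH2:3][CH:8]=[CH:1][CH2:6][O:2]2)co1`. The diene runs C3, C8, C1, C6, and the aldehyde brings in C9 and O2. Two bonds form, C3-C9 and C6-O2, and the reacting atoms close a ring of six: C9, C3, C8, C1, C6 and O2. C9-O2 drops to a single bond, C3-C8 drops to a single bond, C1-C6 drops to a single bond, and C8-C1 rises to a double bond. O2 ends up as the ring oxygen, joined to C6, and C9 ends up as a ring carbon that carries the side chain.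

The varied group stands on the methylene attached to C9, so it lies outside the new ring, one carbon away from the reacting atoms. As drawn, two members carry a ring on that methylene: the 3-furyl member has five ring atoms, one of them oxygen, and the 4-pyridyl member has six, one of them nitrogen. The other two carry no ring there. The fluoro member has a single atom on the methylene, and the dimethylcarbamoyl member has a carbonyl carbon bearing a nitrogen with two methyl groups.

That leaves three things to ask. How high is the climb for each group? What energy separates each pair of starting molecules from its product? And does the transition state itself look any different from one group to the next?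

A word on the energies comes before any of them: unless something else is named, an energy here is an electronic energy at ωB97M-V/def2-TZVP on geometries from B3LYP-D3(BJ)/def2-SVP in the gas phase and a barrier is counted from the separated molecules. Each member's transition state is the exo one; the endo paths are not compared here. Set a ring against a single atom, the 3-furyl group beside the fluoro group, and the barrier in electronic energy above the separated molecules at ωB97M-V/def2-TZVP//B3LYP-D3(BJ)/def2-SVP in the gas phase for the fluoro member, 24.0 kcal/mol, is lower than that for the 3-furyl member, 25.4 kcal/mol. The remaining two groups make the next pair, and here the barrier in electronic energy above the separated molecules at ωB97M-V/def2-TZVP//B3LYP-D3(BJ)/def2-SVP in the gas phase for the 4-pyridyl member, 24.4 kcal/mol, and that for the dimethylcarbamoyl member, 23.7 kcal/mol, are about the same. The whole set covers a range of 1.7 kcal/mol between the lowest and the highest value of the barrier in electronic energy above the separated molecules at ωB97M-V/def2-TZVP//B3LYP-D3(BJ)/def2-SVP in the gas phase in the series.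

Now the other end of the reaction, the product ring. The calculation gives a reaction energy for the 3-furyl member of -27.7 kcal/mol in electronic energy between the separate, relaxed molecules of the two sides at ωB97M-V/def2-TZVP//B3LYP-D3(BJ)/def2-SVP in the gas phase. Next to it stands a reaction energy for the fluoro member of -29.8 kcal/mol in electronic energy between the separate, relaxed molecules of the two sides at ωB97M-V/def2-TZVP//B3LYP-D3(BJ)/def2-SVP in the gas phase. Then comes a reaction energy for the 4-pyridyl member of -29.0 kcal/mol in electronic energy between the separate, relaxed molecules of the two sides at ωB97M-V/def2-TZVP//B3LYP-D3(BJ)/def2-SVP in the gas phase. Alongside these stands a reaction energy for the dimethylcarbamoyl member of -28.3 kcal/mol in electronic energy between the separate, relaxed molecules of the two sides at ωB97M-V/def2-TZVP//B3LYP-D3(BJ)/def2-SVP in the gas phase.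

What about the saddle point? Two distances describe it, the spacing across each new bond. The optimised structures have lengths of 2.04 Å for C3-C9 and 2.05 Å for C6-O2 at the transition state of the 3-furyl member, and lengths of 2.05 Å for C3-C9 and 2.06 Å for C6-O2 at the transition state of the fluoro member. The remaining pair has lengths of 2.05 Å for C3-C9 and 2.05 Å for C6-O2 at the transition state of the 4-pyridyl member, and lengths of 2.04 Å for C3-C9 and 2.06 Å for C6-O2 at the transition state of the dimethylcarbamoyl member.

Distances are one ruler and bond orders are another: by bond order is meant the Wiberg bond order in the IAO basis, at B3LYP-D3(BJ)/def2-SVP. How far has each new bond come on that ruler? C3-C9 stands at 48% of its change in bond order at the transition state of the 3-furyl member, and C6-O2 stands at 36% of its change in bond order. With fluorine on the methylene, C3-C9 stands at 46% of its change in bond order at the transition state of the fluoro member, and C6-O2 stands at 34% of its change in bond order. Turning to the nitrogen ring, C3-C9 stands at 47% of its change in bond order at the transition state of the 4-pyridyl member, and C6-O2 stands at 36% of its change in bond order. The carbonyl-bearing group gives the remaining pair: C3-C9 stands at 48% of its change in bond order at the transition state of the dimethylcarbamoyl member, and C6-O2 stands at 36% of its change in bond order. As for where the saddle point lies along the path, the transition state is central in all four members.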